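`O=[N+]([O-])c1cccc([C:4]2=[CH:3][C@@H:7]3[CH:1]=[CH:9][C@H:10]2[CH2:11][CH2:8]3)c1`

Start with what is drawn. A nitrophenyl ring sits on C4, with the nitro group meta to the link between the two rings. None of the nitro group's atoms carries a label. C4 is one end of a double bond to C3, and its other ring neighbour is the bridgehead C10. C3 carries one hydrogen and is joined to the second bridgehead, C7. Three bridges run between C7 and C10: the pair C3 and C4, the pair C1 and C9, joined by the second double bond, and the methylene pair C8 and C11. C8 is bonded to C7, C11 is bonded to C10, and the two methylene carbons are bonded to each other. They carry hydrogens and nothing else, and each bridgehead carries one hydrogen.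

The reaction as drawn is `O=[N+]([O-])c1cccc([C:4]2=[CH:3][C@@H:7]3[CH:1]=[CH:9][C@H:10]2[CH2:11][CH2:8]3)c1>>O=[N+]([O-])c1cccc(-[c:4]2[cH:3][cH:7][cH:1][cH:9][cH:10]2)c1.[CH2:11]=[CH2:8]`. The step drawn here, read from left to right, is a retro-Diels-Alder loss of an alkene from a bicyclooctadiene to an arene.

Comparing the two sides shows what has to change. C7-C8 breaks and C10-C11 breaks, so each bridgehead gives up one bond to carbon. The methylene pair leaves as `[CH2:11]=[CH2:8]`, and C11-C8 rises to a double bond. The remaining carbons, C1, C3, C4, C7, C9 and C10, make up the new arene ring of `O=[N+]([O-])c1cccc(-[c:4]2[cH:3][cH:7][cH:1][cH:9][cH:10]2)c1`, and C4 keeps its nitrophenyl ring.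

To follow this along the path, the level is B3LYP-D3(BJ)/def2-SVP in the gas phase and the energies are given in electronic energy, unless something else is named; a barrier is counted from the minimum at the reactant end of the path. By bond order is meant the Wiberg bond order in the IAO basis, by charge the IAO charge.

Now to the bridge, with C7-C8 and C10-C11 as the bonds to watch. 4% into the stretch of the path in which the bonds change, the electronic energy at B3LYP-D3(BJ)/def2-SVP in the gas phase stands at 7.0 kcal/mol above the minimum at the reactant end of the path; C7-C8 is 1.72 Å long (bond order 0.88), C10-C11 is 1.70 Å long (0.89).

How high is the top of the path? The climb comes out as a barrier in electronic energy above the minimum at the reactant end of the path at B3LYP-D3(BJ)/def2-SVP in the gas phase that comes to 29.3 kcal/mol. Beside it stands a barrier in electronic energy above the minimum at the reactant end of the path at ωB97M-V/def2-TZVP//B3LYP-D3(BJ)/def2-SVP in the gas phase that comes to 35.5 kcal/mol.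

Where on the stretch does the transition state lie? The transition state lies at 44% of the stretch of the path in which the bonds change, and judged by how far the bond changes have come, the transition state is central.

Do C7-C8 and C10-C11 change together, or one after the other? Along the path C7-C8 and C10-C11 change together.

Back to C7-C8 and C10-C11, now on the other side of the barrier. 95% into the stretch of the path in which the bonds change, the electronic energy at B3LYP-D3(BJ)/def2-SVP in the gas phase stands at 9.7 kcal/mol above the minimum at the reactant end of the path; C7-C8 is 2.60 Å long (bond order 0.06), C10-C11 is 2.58 Å long (0.06).

At 95% of that stretch the path is not yet at its end: the energy there lies 16.1 kcal/mol above the minimum at the product end of the path. The whole step comes to a reaction energy of -6.4 kcal/mol in electronic energy between the minima at the two ends of the path at B3LYP-D3(BJ)/def2-SVP in the gas phase.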